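Student: In `C=[C:3](N)[C:1]([OH:7])=[C:4](C)C>>[H]/[O+:7]=[C-:1]\[C:4](C)(C)[C:3](=C)N`, how does the aminovinyl group get from one carbon to the next, and how high is the climb?

Let us start with what the drawing shows. The reactant `C=[C:3](N)[C:1]([OH:7])=[C:4](C)C` has a hydroxyl group on C1 through O7. C1 is joined by a double bond to C4, which carries two methyl groups. C1 is also joined by a single bond to C3, and C3 bears an amino group and a terminal methylene. In the product `[H]/[O+:7]=[C-:1]\[C:4](C)(C)[C:3](=C)N`, C3 sits on C4 with the same two groups still attached. So C3-C4 forms and C1-C3 breaks. C1-C4 drops to a single bond, and C1-O7 rises to a double bond as drawn, with a positive formal charge on O7 and a negative one on C1. C4 ends with four carbon neighbours. The three atoms C1, C3 and C4 make up the ring of the transition state.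

What would one expect from the structures alone? The forecaster reasoned from the reverse direction. It reasoned that the vinyl group should migrate back onto the carbene carbon with little resistance, since its pi system could bridge both carbons. The forecaster thought that the product should lie high above the conjugated reactant, so the forward barrier would be that gap plus a small addition. The forecaster concluded that a step so costly should have a late transition state, close to the product geometry. It reasoned that the two bonds would be coupled through the one bridging structure and would change together. The forecaster expected a single transition state with no hidden intermediate, so the path would run in one stage.

Now we walk along the path. Two conventions are needed: energies are given in electronic energy at B3LYP-D3(BJ)/def2-SVP in the gas phase, unless something else is named, and a barrier is counted from the minimum at the reactant end of the path, and the bond orders are of Wiberg's kind, in the IAO basis.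

Look at the triangle while C3 still sits near C1. 26% into the stretch of the path in which the bonds change, the electronic energy at B3LYP-D3(BJ)/def2-SVP in the gas phase stands at 66.7 kcal/mol above the minimum at the reactant end of the path; C3-C4 is 1.99 Å long (bond order 0.27), C1-C3 is 1.59 Å long (0.86).

Next, where is the top? The calculation gives the transition state lies at 49% of the stretch of the path in which the bonds change. The height there comes out as a 73.4 kcal/mol barrier in electronic energy above the minimum at the reactant end of the path at B3LYP-D3(BJ)/def2-SVP in the gas phase. A second treatment on the same geometries gives a 71.5 kcal/mol barrier in electronic energy above the minimum at the reactant end of the path at ωB97M-V/def2-TZVP//B3LYP-D3(BJ)/def2-SVP in the gas phase. On the height, the blind forecast of 60.0 kcal/mol for the barrier in electronic energy above the minimum at the reactant end of the path at B3LYP-D3(BJ)/def2-SVP in the gas phase came out 13.4 kcal/mol too low. On the place of the summit, the blind forecast that the transition state would be late does not hold: judged by how far the bond changes have come, the transition state is central.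

What about the sequence of the two bonds? C3-C4 reaches half of its change at 43% of the stretch of the path in which the bonds change, and C1-C3 reaches half of its change at 53% of that stretch. On the sequence, the blind forecast that the two bonds would change together along the path is one that the numbers lean against: they put C3-C4 ahead, though not by enough on every measure for a firm call.

Now look at the product end of the stretch, where C3 has settled on C4. 100% into the stretch of the path in which the bonds change, the electronic energy at B3LYP-D3(BJ)/def2-SVP in the gas phase stands at 56.8 kcal/mol above the minimum at the reactant end of the path; C3-C4 is 1.55 Å long (bond order 0.92), C1-C3 is 2.27 Å long (0.08).

As for the shape of the whole path, the blind forecast that the path would run in one stage holds: the path has a single stage.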